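What does it do to the step `CC[N+:5](=[CH2:9])[O-:8].FC(F)[C:7]1=[CH:6]CCC1>>CC[N:5]1[CH2:9][C@H:6]2CCC[C@@:7]2(C(F)F)[O:8]1` when the difluoromethyl group on C7 gives way to the nitro group of `O=[N+]([O-])C1=CCCC1`, with `C=[N+]([O-])CC` as the partner in both reactions?

Two bonds have to be made, C9-C6 and O8-C7, and none is drawn as broken outright. C9-N5 drops to a single bond, and so does C6-C7. The new ring runs from N5 through C9, C6, C7 and O8 back to N5, five atoms in all, and it shares C6-C7 with the ring of five carbons to which C6 and C7 already belong.

The one change in the structure sits on C7 itself, an atom that gains a bond, to O8. C6, the other carbon of the double bond, gains its new bond to C9 and stands next to the change. Everything else, the ethyl group on N5 included, is common to both reactions. That leaves three questions. How high is the barrier with each group? At the transition state, what happens to each of the two new bonds, the one on C7 and the one on its neighbour? Where does each reaction end?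

As to the energies, energies are given in electronic energy at ωB97M-V/def2-TZVP//B3LYP-D3(BJ)/def2-SVP in the gas phase and a barrier is counted from the separated molecules, unless something else is named. From the difluoromethyl member to the nitro member the barrier in electronic energy above the separated molecules at ωB97M-V/def2-TZVP//B3LYP-D3(BJ)/def2-SVP in the gas phase goes down by 3.8 kcal/mol, from 9.9 kcal/mol to 6.1 kcal/mol.

Now each transition state, bond by bond. The group stands on C7. The bond to ask about next is O8-C7. How long is it in each member? O8-C7 at the transition state of the nitro member, 2.20 Å, is longer than that bond at the transition state of the difluoromethyl member, 2.15 Å. Distance is one measure of progress, and there is a second one. The bond orders are of Wiberg's kind, in the IAO basis, at B3LYP-D3(BJ)/def2-SVP. What share of its change has O8-C7 made at each saddle point? The share of its change in bond order that O8-C7 has made at the transition state of the difluoromethyl member, 31%, is larger than that at the transition state of the nitro member, 25%.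

The neighbouring atom C6 carries the other new bond. What of C9-C6, between the methylene carbon of the partner and C6? C9-C6 at the transition state of the nitro member, 2.05 Å, is shorter than that bond at the transition state of the difluoromethyl member, 2.17 Å. On the scale of bond order, the share of its change in bond order that C9-C6 has made at the transition state of the difluoromethyl member, 40%, is smaller than that at the transition state of the nitro member, 47%. Within the nitro member itself, at the transition state of the nitro member, C9-C6 is further along than O8-C7. For the place of the saddle point on the whole path, the transition state is early in both members.

The last question is where the step ends, with both new bonds in place in each bicyclic product. The reaction energy in electronic energy between the separate, relaxed molecules of the two sides at ωB97M-V/def2-TZVP//B3LYP-D3(BJ)/def2-SVP in the gas phase for the difluoromethyl member, -39.0 kcal/mol, is higher than that for the nitro member, -41.4 kcal/mol. A second pair of barriers stands beside the first. The barrier in electronic energy above the separated molecules at B3LYP-D3(BJ)/def2-SVP in the gas phase for the nitro member, -1.0 kcal/mol, is lower than that for the difluoromethyl member, 3.4 kcal/mol.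

Does the C9-C6 distance at the transition state go along with the barrier in this pair?

In this pair the lower barrier in electronic energy above the separated molecules at ωB97M-V/def2-TZVP//B3LYP-D3(BJ)/def2-SVP in the gas phase goes with the shorter C9-C6 distance at the transition state.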